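`O=[C:6]1[NH:1][CH:2](O)[CH2:8]1`

Notes to self on the four-membered ring C6, N1, C2, C8, where every bond change of this step happens. The starting molecule is `O=[C:6]1[NH:1][CH:2](O)[CH2:8]1`: a carbonyl carbon C6, the nitrogen N1 with its hydrogen, the carbon C2 that carries the hydroxyl group, and the methylene carbon C8 that joins back to C6. The products are `O[CH:2]=[CH2:8]` and `O=[C:6]=[NH:1]`, so the ring is split into two pieces of two ring atoms each.

Reading the bonds off the drawings: C8-C6 breaks and C2-N1 breaks. These are the two opposite sides of the ring. Of the other two sides, C2-C8 rises to a double bond in the enol fragment, and N1-C6 rises to a double bond in the fragment that keeps the carbonyl oxygen. At the saddle point the reacting atoms form a ring of four atoms. The hydroxyl group stays on C2 and the hydrogen stays on N1; nothing migrates.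

The geometries of the saddle point and of the minima on both sides come from B3LYP-D3(BJ)/def2-SVP; the other levels are single points on those structures. Questions I want answered for later use: how high is the climb to this saddle point? How does the number move when the level changes? What does the dispersion term do to it? And what does the split cost from end to end?

Convention for the energies: what follows is electronic energy at B3LYP-D3(BJ)/def2-SVP in the gas phase wherever nothing else is named, with each barrier counted from the minimum at the reactant end of the path.

Barriers, level by level: the calculation gives that with the saddle point and the minima on both sides kept as optimised at B3LYP-D3(BJ)/def2-SVP, the barrier in electronic energy above the minimum at the reactant end of the path in the gas phase comes to 40.8 kcal/mol at B3LYP-D3(BJ)/def2-SVP, 41.1 kcal/mol at B3LYP/def2-SVP and 43.6 kcal/mol at M06-2X/def2-TZVP.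

Reaction energies next. The geometry's own level gives an 8.3 kcal/mol reaction energy in electronic energy between the minima at the two ends of the path at B3LYP-D3(BJ)/def2-SVP in the gas phase. With the dispersion term left off, the calculation gives a 6.5 kcal/mol reaction energy in electronic energy between the minima at the two ends of the path at B3LYP/def2-SVP//B3LYP-D3(BJ)/def2-SVP in the gas phase. The third level gives an 8.8 kcal/mol reaction energy in electronic energy between the minima at the two ends of the path at M06-2X/def2-TZVP//B3LYP-D3(BJ)/def2-SVP in the gas phase.

Now the shifts of the barrier against the geometry's own level. For the dispersion term, the calculation finds that at B3LYP-D3(BJ)/def2-SVP, in electronic energy, the D3(BJ) dispersion term moves the barrier, counted from the minimum at the reactant end of the path, by 0.3 kcal/mol, which counts as about the same. For the change of level, going from B3LYP-D3(BJ)/def2-SVP to M06-2X/def2-TZVP//B3LYP-D3(BJ)/def2-SVP, in electronic energy in the gas phase, raises the barrier, counted from the minimum at the reactant end of the path, by 2.8 kcal/mol.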